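`CC[C:2](CC(F)(F)F)([CH2:1]C)[S@:8](C)=[O:6]>>CC/[C:2](CC(F)(F)F)=[CH:1]\C.C[S:8][OH:6]`

`CC[C:2](CC#N)([CH2:1]C)[S@:8](C)=[O:6]>>CC/[C:2](CC#N)=[CH:1]\C.C[S:8][OH:6]`

Read from left to right, both reactions drawn here are of one class: each is a sulfoxide syn elimination.

The reacting core is the same in the trifluoromethyl member and the cyano member. Each reactant is a methyl sulfoxide: sulfur S8 carries a methyl group and the oxygen O6, and its remaining bond goes to the quaternary carbon C2. Besides S8, C2 holds three carbon substituents: an ethyl group whose methylene carbon is C1, a second ethyl group, and a methylene group that carries the varied group. C1 bears a methyl group and the hydrogen H1. In both reactions one bond forms and two break: H1-O6 forms, while H1-C1 and C2-S8 break. C1-C2 rises to a double bond, and S8-O6 drops to a single bond. The one difference lies on the methylene group bonded to C2: the trifluoromethyl member has a trifluoromethyl group there, the cyano member a cyano group. The changed group therefore sits on no reacting atom, but one carbon further off from C2. Each reaction gives two products. One is an alkene with the C1-C2 double bond, in which C1 retains its methyl group and C2 retains its ethyl group and the methylene group with the changed group. The other, identical for both members, is methanesulfenic acid, in which O6 bears the former H1 and S8 retains its methyl group.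

Which barrier is the lower is said only for gaps over 1.0 kcal/mol; the zero of both barriers is the reactant at its lowest located minimum; one set of geometries, from B3LYP-D3(BJ)/def2-SVP, serves both levels; electronic energy and the gas phase apply to every barrier here.

The trifluoromethyl member comes to a barrier of 31.3 kcal/mol at M06-2X/def2-TZVP, the cyano member to one of 33.3 kcal/mol: the two lie 2.0 kcal/mol apart, and the trifluoromethyl member has the lower barrier.

The trifluoromethyl member's barrier stands at 32.2 kcal/mol and the cyano member's at 34.1 kcal/mol at ωB97M-V/def2-TZVP: the two lie 1.9 kcal/mol apart, and the trifluoromethyl member has the lower barrier.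

The trifluoromethyl member's barrier moves by +0.9 kcal/mol from M06-2X/def2-TZVP to ωB97M-V/def2-TZVP, the cyano member's by +0.8 kcal/mol; the gap between the two, counted as the cyano member's barrier less the trifluoromethyl member's, changes from +2.0 kcal/mol to +1.9 kcal/mol, by 0.1 kcal/mol.

Taking the counted pairs of the class together, 71 pairs of 85 reactions, the sizes of the moves have these medians: 1.5 kcal/mol for a barrier, 0.2 kcal/mol for a gap; for eight of ten gaps the move is 0.4 kcal/mol or less; of the 45 pairs with a called gap at M06-2X/def2-TZVP the order is the same at ωB97M-V/def2-TZVP for 43, the other way round for none and too close to call for 2; the class's count takes in this pair too.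

If a further pair of this class is in question, the gap at ωB97M-V/def2-TZVP is estimated as the gap at M06-2X/def2-TZVP, plus or minus 0.4 kcal/mol in eight cases of ten; a barrier by itself moves by 1.5 kcal/mol in the median, at least twice as far as a gap (0.2 kcal/mol); what is counted is what the change of level does to a pair's gap, not the error of either level.

For this pair the gap's move is 0.1 kcal/mol: within the 0.4 kcal/mol that covers eight cases of ten; the order of the two holds, with the trifluoromethyl member the lower at M06-2X/def2-TZVP as at ωB97M-V/def2-TZVP.

How often such an estimate holds was counted on some computed cases of the class; for further cases it may hold less often.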